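What actually happens to the atoms in this step, and how much does its barrier depend on the way it is calculated?

In `C/[CH:6]=[C:2](/C)N.C[NH:4][CH:5]=O>>C[CH:6]([CH:5]=O)[C:2](C)(N)[NH:4]C`, the bonds to make are C5-C6 and N4-C2, and the bond to break is N4-C5. The steps of one class all share one pattern of changing bonds between the same elements; in this step a carbon-carbon bond forms, a carbon-nitrogen bond forms, a carbon-nitrogen bond breaks and a carbon-carbon double bond becomes a single bond; the members are steps that start from two molecules, taken from a public data set and computed anew. Of a structure only the changing bonds, and which of them have an atom in common, decide on membership; 10 non-hydrogen atoms is the largest member's size.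

Take the two molecules in turn. `C/[CH:6]=[C:2](/C)N` is an enamine: a double bond joins C2 and C6, C2 carries a methyl group and an amino group, and C6 carries a methyl group and one hydrogen. `C[NH:4][CH:5]=O` is a formamide with a methyl group on its nitrogen: N4 carries that methyl group and one hydrogen, and it is bonded to C5, the formyl carbon, which bears the oxygen and one hydrogen. The formyl group is what changes partners. C5 leaves N4 and bonds to C6, and N4 bonds to C2. C2-C6 drops to a single bond. At the saddle point the reacting atoms C2, C6, C5 and N4 form a ring of four atoms. In the product, `C[NH:4][C:2](C)(N)[CH:6](C)[CH:5]=O`, C2 now bears N4 beside its methyl and amino groups, and C6 bears the formyl group.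

Electronic energies in the gas phase, barriers from the separated molecules; both levels on geometries from B3LYP-D3(BJ)/def2-SVP. This step's barrier is 45.9 kcal/mol at B3LYP/def2-SVP and 37.5 kcal/mol at B3LYP-D3(BJ)/def2-SVP: it moves by -8.4 kcal/mol. That move has a median of -7.1 kcal/mol in its class (217 steps computed alike) and runs from -9.3 kcal/mol to -5.9 kcal/mol in eight of ten: this step lies inside that span. For a next step computed alike expect the barrier at B3LYP-D3(BJ)/def2-SVP within 2.2 kcal/mol of its barrier at B3LYP/def2-SVP plus the class's median: the sum lay that near in eight of ten or more of the steps counted. This step's own barriers, 45.9 kcal/mol at B3LYP/def2-SVP and 37.5 kcal/mol at B3LYP-D3(BJ)/def2-SVP, differ by 8.4 kcal/mol; the sum with the median, 38.8 kcal/mol, is 1.3 kcal/mol off, within the allowance. This step is itself among the 217 steps counted.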